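A chain with a ketene at one end and a furan ring at the other, as drawn: `O=[C:8]=[CH:9]/[CH:4]=[CH:1]\[CH:7]=[CH:6]\c1ccoc1>>O=[C:8]1[CH:9]=[CH:4][CH:1]=[CH:7][C@H:6]1c1ccoc1`. As drawn, from left to right, this step is a six-electron ring closure of a dienylketene to a cyclohexa-2,4-dienone.

C8 is the ketene carbon that holds the oxygen by a double bond, and a further double bond ties it to C9. C9 bears one hydrogen and is joined by a single bond to C4. C4 and C1 share a double bond, each with one hydrogen, and the drawing puts C9 and C7 cis across it. C1 is joined by a single bond to C7. C7 and C6 share a double bond, each with one hydrogen, and the drawing puts C1 and the furan ring trans across it. C6 is the far end of the chain: besides its hydrogen it carries the furan ring, attached through a ring carbon that is not bonded to the ring oxygen. C8 has no hydrogen. The chain carries no other substituent.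

One bond is new: C8-C6 forms and closes a six-membered carbocycle. C8-C9 drops to a single bond, C4-C1 drops to a single bond, and C7-C6 drops to a single bond. C9-C4 rises to a double bond, and C1-C7 rises to a double bond. The furan ring and the carbon-oxygen double bond are drawn the same on both sides. In the product C8 is a ring ketone carbon, and C6 is a drawn stereocentre bearing its hydrogen and the furan ring.

On geometries from B3LYP-D3(BJ)/def2-SVP throughout: electronic energies in the gas phase, with barriers from the reactant at its lowest located minimum. At B3LYP/def2-SVP this step's barrier is 14.6 kcal/mol, at B3LYP-D3(BJ)/def2-SVP 11.1 kcal/mol: a move by -3.5 kcal/mol. Its class, 63 steps computed alike, has a median of -1.8 kcal/mol for that change, with eight of ten from -3.5 kcal/mol to -1.3 kcal/mol: this step lies at the lower edge of that span. A next step of this class computed alike: its barrier at B3LYP/def2-SVP plus the class's median, give or take 1.7 kcal/mol, is what to expect at B3LYP-D3(BJ)/def2-SVP: it held in eight of ten or more of these steps. For this step the sum is 12.8 kcal/mol and the barrier at B3LYP-D3(BJ)/def2-SVP 11.1 kcal/mol: 1.7 kcal/mol apart, within the allowance.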